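Let us start with what is on the board. In `C[C:4]#[N+:1][O-:6]` a methyl group sits on C4, C4 is bonded to N1, and N1 carries O6. N1 bears the formal positive charge and O6 the formal negative one. The two ends of this three-atom unit differ: one is a carbon, the other an oxygen. In `CC(=O)O[CH:3]=[C:8](C)C` the double bond runs between C3 and C8. C3 bears one hydrogen and the oxygen of the acetoxy group, while C8 bears two methyl groups and no hydrogen. The two ends of the alkene differ as well.

Two unlike ends meeting two unlike ends gives us two ways to close a ring, and we draw both. The first path goes by the name methyl-bearing carbon at oxygen: C8, with its two methyl groups, ends up bonded to O6. Here C4-C3 forms, O6-C8 forms, C4-N1 drops to a double bond, and C3-C8 drops to a single bond. We write the step as `C[C:4]#[N+:1][O-:6].CC(=O)O[CH:3]=[C:8](C)C>>CC(=O)O[C@@H:3]1[C:4](C)=[N:1][O:6][C:8]1(C)C`, and its product is `CC(=O)O[C@@H:3]1[C:4](C)=[N:1][O:6][C:8]1(C)C`. The second path goes by the name methyl-bearing carbon at carbon: C8 ends up bonded to C4. Here C4-C8 forms, O6-C3 forms, and again C4-N1 drops to a double bond and C3-C8 drops to a single bond. We write this step as `C[C:4]#[N+:1][O-:6].CC(=O)O[CH:3]=[C:8](C)C>>CC(=O)O[C@@H:3]1[O:6][N:1]=[C:4](C)[C:8]1(C)C`, and its product is `CC(=O)O[C@@H]1ON=C(C)C1(C)C`.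

Which of the two should have the lower barrier? The forecaster reasoned that donation from the acetoxy oxygen would raise the orbital coefficient on C8. That alone would send C4 to C8 and O6 to C3. The forecaster judged that this pull would be weak, because the lone pair of that oxygen should already be committed to the carbonyl. The forecaster pictured C4 as the tighter end of the forming ring, the end that would suffer from two methyl groups on its partner. O6 would tolerate them far better. The forecaster expected that the methyl-bearing carbon at oxygen path would have the lower barrier, and it guessed a definite size for the gap.

What follows is electronic energy at ωB97M-V/def2-TZVP on geometries from B3LYP-D3(BJ)/def2-SVP in the gas phase wherever nothing else is named, with each barrier counted from the separated molecules. The blind forecast that the methyl-bearing carbon at oxygen path would have the lower barrier holds: the barrier in electronic energy above the separated molecules at ωB97M-V/def2-TZVP//B3LYP-D3(BJ)/def2-SVP in the gas phase on the methyl-bearing carbon at carbon path, 17.1 kcal/mol, is higher than that on the methyl-bearing carbon at oxygen path, 15.0 kcal/mol. As for the size of the gap, the blind forecast of 3.0 kcal/mol for the gap by which the methyl-bearing carbon at oxygen path would lie below the other, both barriers taken in electronic energy above the separated molecules at ωB97M-V/def2-TZVP//B3LYP-D3(BJ)/def2-SVP in the gas phase, came out 0.9 kcal/mol too large, which counts as a hit. With both saddle points on the board, the barrier in electronic energy above the separated molecules at ωB97M-V/def2-TZVP//B3LYP-D3(BJ)/def2-SVP in the gas phase of the methyl-bearing carbon at carbon path lies 2.1 kcal/mol above that of the methyl-bearing carbon at oxygen path, and the methyl-bearing carbon at oxygen path is favoured over the methyl-bearing carbon at carbon path, of the paths computed.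

Both transition states have their reacting atoms in a ring of five atoms. Bond orders are Wiberg bond orders in the IAO basis, at B3LYP-D3(BJ)/def2-SVP. Take the forming bonds on the path we drew first. C4-C3 has made 31% of its change in bond order at the transition state of the methyl-bearing carbon at oxygen path, and O6-C8 has made 24% of its change in bond order. On the other path the partners swap places at the alkene. C4-C8 has made 31% of its change in bond order at the transition state of the methyl-bearing carbon at carbon path, and O6-C3 has made 22% of its change in bond order. Where does that put the saddle points on the way from reactants to product? The transition state is early in both paths. And how do the two paths compare in those shares and in synchronicity? The two paths are about the same in the mean share of their change in bond order that the two forming bonds have made and the synchronicity, all at the transition state.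

Now the product side, the two rings we drew at the start. The reaction energy in electronic energy between the separate, relaxed molecules of the two sides at ωB97M-V/def2-TZVP//B3LYP-D3(BJ)/def2-SVP in the gas phase on the methyl-bearing carbon at carbon path, -52.6 kcal/mol, is lower than that on the methyl-bearing carbon at oxygen path, -51.0 kcal/mol. We close with the barriers from the method that supplied the geometries, where the barrier in electronic energy above the separated molecules at B3LYP-D3(BJ)/def2-SVP in the gas phase on the methyl-bearing carbon at oxygen path, 10.5 kcal/mol, is lower than that on the methyl-bearing carbon at carbon path, 12.6 kcal/mol.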